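`[H]/N=C1/C[NH:1][C:6](=O)[N:3]=[C:5]1C`

Student: If a paper quotes a barrier for this ring contraction, how far does that number move when the level of theory is changed?

Tutor: Let us begin with the bonds. N1-C5 forms and N1-C6 breaks, both in the same step. Here is the whole change with its labels: `[H]/N=C1/C[NH:1][C:6](=O)[N:3]=[C:5]1C>>[H]/N=C1/C[NH:1][C:5]1(C)[N:3]=[C:6]=O`. In the reactant `[H]/N=C1/C[NH:1][C:6](=O)[N:3]=[C:5]1C` the atom N1 carries a hydrogen and sits in a six-membered ring, bonded to the carbonyl carbon C6. C6 is bonded on its other side to N3, and N3 is doubly bonded to C5, the ring carbon that bears the methyl group. So N1, C6, N3 and C5 stand one after another along the ring. When N1 lets go of C6 and takes hold of C5, the ring has two atoms fewer: the product `[H]/N=C1/C[NH:1][C:5]1(C)[N:3]=[C:6]=O` has a four-membered ring, and C5 now carries the methyl group and an isocyanate group hanging outside the ring. In the drawn structures C5-N3 drops to a single bond and C6-N3 rises to a double bond. At the saddle point the reacting atoms form a ring of four atoms.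

The saddle point and the minima on both sides of it were optimised at B3LYP-D3(BJ)/def2-SVP; every other level is a single point on those structures. What remains open is this. How high is the barrier at the geometry's own level? What do the other three levels make of it? And which way does each of them shift it?

A word on conventions comes before any energy: energies are given in electronic energy at B3LYP-D3(BJ)/def2-SVP in the gas phase, unless something else is named, and a barrier is counted from the minimum at the reactant end of the path.

For the climb from the six-membered ring, the calculation gives a barrier in electronic energy above the minimum at the reactant end of the path at B3LYP-D3(BJ)/def2-SVP in the gas phase that comes to 56.4 kcal/mol. With the dispersion term left off, the calculation gives a barrier in electronic energy above the minimum at the reactant end of the path at B3LYP/def2-SVP//B3LYP-D3(BJ)/def2-SVP in the gas phase that comes to 56.5 kcal/mol. Next in line, the calculation gives a barrier in electronic energy above the minimum at the reactant end of the path at M06-2X/def2-TZVP//B3LYP-D3(BJ)/def2-SVP in the gas phase that comes to 56.0 kcal/mol. For the fourth level the calculation gives a barrier in electronic energy above the minimum at the reactant end of the path at ωB97M-V/def2-TZVP//B3LYP-D3(BJ)/def2-SVP in the gas phase that comes to 53.6 kcal/mol.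

Now the energy of the step from end to end. At the geometry's own level the calculation gives a reaction energy of 22.0 kcal/mol in electronic energy between the minima at the two ends of the path at B3LYP-D3(BJ)/def2-SVP in the gas phase. In the same order as before, the calculation then gives a reaction energy of 21.4 kcal/mol in electronic energy between the minima at the two ends of the path at B3LYP/def2-SVP//B3LYP-D3(BJ)/def2-SVP in the gas phase. After it comes a reaction energy of 20.3 kcal/mol in electronic energy between the minima at the two ends of the path at M06-2X/def2-TZVP//B3LYP-D3(BJ)/def2-SVP in the gas phase. The series closes with a reaction energy of 19.9 kcal/mol in electronic energy between the minima at the two ends of the path at ωB97M-V/def2-TZVP//B3LYP-D3(BJ)/def2-SVP in the gas phase.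

That brings us to your question itself, the shifts of the barrier. Set against B3LYP-D3(BJ)/def2-SVP, B3LYP/def2-SVP//B3LYP-D3(BJ)/def2-SVP moves the barrier, counted from the minimum at the reactant end of the path, by 0.1 kcal/mol, which counts as about the same, both in electronic energy in the gas phase. Set against B3LYP-D3(BJ)/def2-SVP, M06-2X/def2-TZVP//B3LYP-D3(BJ)/def2-SVP moves the barrier, counted from the minimum at the reactant end of the path, by 0.4 kcal/mol, which counts as about the same, both in electronic energy in the gas phase. Set against B3LYP-D3(BJ)/def2-SVP, ωB97M-V/def2-TZVP//B3LYP-D3(BJ)/def2-SVP lowers the barrier, counted from the minimum at the reactant end of the path, by 2.9 kcal/mol, both in electronic energy in the gas phase.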